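Five atoms make up the ring in which the bonds change at the transition state of `C/[N:1]=[N+:3](\C)[N-:8]C.c1coc([C:6]#[CH:4])c1>>C[N:1]1[N:3](C)[N:8](C)[C:6](c2ccco2)=[CH:4]1`. Which five? Take the partner `C/[N:1]=[N+:3](\C)[N-:8]C`: a chain of three nitrogens, N1, N3 and N8, each bearing a methyl group. You see a double bond from N1 to N3 and a single bond from N3 to N8, with a positive formal charge on N3 and a negative one on N8. Now take the other partner, `[CH:4]#[C:6]c1ccco1`: a furan ring bearing an alkyne. C6 is the alkyne carbon joined to the furan, and C4 is the terminal carbon with the hydrogen on it. Those two carbons and the three nitrogens are your five atoms.

Where do they end up? Look at the product, `C[N:1]1[CH:4]=[C:6](c2ccco2)[N:8](C)[N:3]1C`, and walk round its five-membered ring as drawn: N1, N3, N8, C6, C4, and back to N1. Which bonds are new? N1-C4 forms at one end of the chain, and N8-C6 forms at the other. N3, in the middle, takes no new bond. And what becomes of the old bonds? N1-N3 drops to a single bond. C4-C6, a triple bond in the alkyne, drops to a double bond, and you find that double bond in the ring of the product. N3-N8 is drawn as a single bond on both sides of the arrow. Now check the nitrogens in the product: each one carries three single bonds, one of them to its methyl group, and the formal charges are gone. The furan ring stands on C6 throughout, and C4 keeps its hydrogen, so every atom of both partners is still there in the product.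

So how high is the pass between these structures?

Each number in a solvent rests on single points at the gas-phase geometries, in electronic energy at B3LYP-D3(BJ)/def2-SVP, and is set against the gas phase; the barrier is counted from the complex of the two partners; up to 0.5 kcal/mol counts as about the same. For this step the calculation finds a barrier of 13.6 kcal/mol in the gas phase. With the conductor-like model, acetonitrile lowers the barrier by 0.1 kcal/mol; toluene lowers it by 0.1 kcal/mol: both count as about the same as in the gas phase. With SMD, acetonitrile lowers the barrier by 0.9 kcal/mol; toluene lowers it by 0.6 kcal/mol. Between the conductor-like model and SMD the barrier differs most for acetonitrile: by 0.8 kcal/mol, SMD's being the lower. Charges are IAO charges. The labelled atoms are the nitrogens N1, N3 and N8 of the chain and the alkyne carbons C4 and C6, and at them N1-C4 and N8-C6 form, N1-N3 drops to a single bond and C4-C6 drops to a double bond. Signs aside, the labelled atoms bear 0.26 e less charge at the transition state than at the reactant end of the path. Take 100 steps computed alike whose labelled atoms bear over 0.10 e less charge, signs aside, at the transition state: acetonitrile in the conductor-like model lowers the barrier in 31 of them, leaves it about the same in 35 and raises it in 34; this step is among the 35 with about the same barrier; in SMD acetonitrile lowers this step's barrier.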